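The groups around the reacting atoms can be read straight off the drawing: `[CH:8]#[N+:6][S-:7].Cc1cccc([C:2](C)=[O:3])c1>>Cc1cccc([C@:2]2(C)[S:7][N:6]=[CH:8][O:3]2)c1`. As drawn, from left to right, this step is a 1,3-dipolar cycloaddition of a nitrile sulfide to a carbonyl group.

The nitrile sulfide `[CH:8]#[N+:6][S-:7]` is a chain of three heavy atoms. C8 carries one hydrogen, a triple bond joins it to N6, and N6 is bonded to S7. N6 bears a formal positive charge and S7 a formal negative charge. Neither of these two atoms carries a substituent, and the hydrogen on C8 is the only group on the whole chain.

The ketone `Cc1cccc([C:2](C)=[O:3])c1` has its carbonyl carbon C2 double-bonded to O3. C2 carries two groups: a methyl group and a phenyl ring. That ring has a second methyl group of its own, meta to the ring carbon attached to C2. O3 carries nothing apart from C2.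

Two bonds form in this step, one at each end of the chain: C8-O3 joins the carbon end of the chain to the carbonyl oxygen, and S7-C2 joins the sulfur end to the carbonyl carbon. The triple bond C8-N6 drops to a double bond, and O3-C2 drops to a single bond. No atom leaves either molecule.

The product `Cc1cccc([C@@:2]2(C)[O:3][CH:8]=[N:6][S:7]2)c1` holds a new five-membered ring made of two carbons, one oxygen, one sulfur and one nitrogen, and it is drawn with no formal charges. C2 now bears O3, S7, the methyl group and the aryl ring, and it is drawn as a stereocentre. C8 bears its hydrogen, O3 and N6.

Counted from the separated molecules; in this class two molecules meet at the saddle point; all at B3LYP-D3(BJ)/def2-SVP in the gas phase, the geometries and harmonic frequencies too. Zero-point energy is what a molecule's vibrations keep at absolute zero; a barrier takes in its change from starting point to saddle point. A correction of +1.3 kcal/mol leads from 5.3 kcal/mol in electronic energy to 6.6 kcal/mol with zero-point energy. Four in five of 42 counted reactions of the class show a correction from +0.9 kcal/mol to +1.8 kcal/mol, median +1.2 kcal/mol. Adding 1.2 kcal/mol to the electronic barrier of each of these reactions gave the one with zero-point energy to within 0.6 kcal/mol in at least four cases in five: the margin to keep. Here: 6.5 kcal/mol by the sum, 6.6 kcal/mol by the calculation: 0.1 kcal/mol apart, inside the margin.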